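Two bonds have to change in `FC(F)(F)[CH2:6]/[CH:2]=[CH:7]\[CH:3]=[CH:1]\F>>FC(F)(F)/[CH:6]=[CH:2]/[CH:7]=[CH:3]\[CH2:1]F`: H6-C1 forms and H6-C6 breaks. In the reactant `F/[CH:1]=[CH:3]/[CH:7]=[CH:2]\[CH2:6]C(F)(F)F`, C6 carries two hydrogens, H6 among them, and the trifluoromethyl group, while C1 carries one hydrogen and a fluorine. In the product `F[CH2:1]/[CH:3]=[CH:7]\[CH:2]=[CH:6]\C(F)(F)F`, C1 holds two hydrogens and the fluorine, and C6 is left with one hydrogen and the trifluoromethyl group. The carbon chain itself stays as it is, running from C6 through C2, C7 and C3 to C1, but the double bonds move along it: C6-C2 rises to a double bond, C7-C3 rises to a double bond, C2-C7 drops to a single bond and C3-C1 drops to a single bond. One molecule goes in, one comes out, and nothing is added or lost.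

As drawn, from left to right, this step is a [1,5]-sigmatropic hydrogen shift.

The saddle point and the minima on both sides were optimised at B3LYP-D3(BJ)/def2-SVP, and each further level in this comparison is a single point on those same structures. For someone who makes molecules, three questions are open. How high is the barrier for passing H6 from C6 to C1? How far does that number differ from level to level? And where does the product sit relative to the reactant at each of them?

Energies need a common footing before anything else. Unless something else is named, barriers are counted from the reactant at its lowest located minimum and given in electronic energy, in the gas phase, at B3LYP-D3(BJ)/def2-SVP. The shifts come ahead of the barriers themselves. Take the level that changes the basis set and keeps the method. For H6 on its way from C6 to C1, going from B3LYP-D3(BJ)/def2-SVP to B3LYP-D3(BJ)/def2-TZVP//B3LYP-D3(BJ)/def2-SVP, in electronic energy in the gas phase, moves the barrier, counted from the reactant at its lowest located minimum, by 0.7 kcal/mol: the two values count as about the same. Now a level with another functional. Going from B3LYP-D3(BJ)/def2-SVP to M06-2X/def2-TZVP//B3LYP-D3(BJ)/def2-SVP, in electronic energy in the gas phase, raises the barrier, counted from the reactant at its lowest located minimum, by 3.8 kcal/mol. One more level, with yet another functional, remains. Going from B3LYP-D3(BJ)/def2-SVP to ωB97X-D/def2-TZVP//B3LYP-D3(BJ)/def2-SVP, in electronic energy in the gas phase, raises the barrier, counted from the reactant at its lowest located minimum, by 2.8 kcal/mol.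

Those are differences, and anyone planning work around this diene wants the heights as well. The passage of H6 from C6 to C1 carries a barrier that comes to 36.7 kcal/mol above the reactant at its lowest located minimum, in electronic energy at B3LYP-D3(BJ)/def2-SVP in the gas phase. Keeping the same order, next comes a barrier that comes to 37.4 kcal/mol above the reactant at its lowest located minimum, in electronic energy at B3LYP-D3(BJ)/def2-TZVP//B3LYP-D3(BJ)/def2-SVP in the gas phase. Then comes a barrier that comes to 40.5 kcal/mol above the reactant at its lowest located minimum, in electronic energy at M06-2X/def2-TZVP//B3LYP-D3(BJ)/def2-SVP in the gas phase. For the last of the levels, the calculation has a barrier that comes to 39.5 kcal/mol above the reactant at its lowest located minimum, in electronic energy at ωB97X-D/def2-TZVP//B3LYP-D3(BJ)/def2-SVP in the gas phase.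

That leaves the product side, with H6 settled on C1. Between the two ends of the step stands a reaction energy of 5.1 kcal/mol between the reactant and the product, each at its lowest located minimum, in electronic energy at B3LYP-D3(BJ)/def2-SVP in the gas phase. Next in the same order comes a reaction energy of 3.3 kcal/mol between the reactant and the product, each at its lowest located minimum, in electronic energy at B3LYP-D3(BJ)/def2-TZVP//B3LYP-D3(BJ)/def2-SVP in the gas phase. Then there is a reaction energy of 4.4 kcal/mol between the reactant and the product, each at its lowest located minimum, in electronic energy at M06-2X/def2-TZVP//B3LYP-D3(BJ)/def2-SVP in the gas phase. Closing the row stands a reaction energy of 4.4 kcal/mol between the reactant and the product, each at its lowest located minimum, in electronic energy at ωB97X-D/def2-TZVP//B3LYP-D3(BJ)/def2-SVP in the gas phase.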